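Take this step as it is drawn, and look at what sits on the atoms that react: `CCC(=O)c1ccccc1-[c:4]1[n:2][n:1][n:5](C)[n:6]1>>CCC(=O)c1ccccc1[C:4]#[N+:6][N-:5]C.[N:2]#[N:1]`. As drawn, from left to right, this step is a loss of dinitrogen from a 2-substituted tetrazole to a nitrile imine. What do you have on the left? You have one molecule, `CCC(=O)c1ccccc1-c1nnn(C)n1`, a benzene ring with two substituents on neighbouring ring carbons. One of them is a propanoyl group, a carbonyl carbon bearing an ethyl group. The other is a five-membered ring of one carbon and four nitrogens.

Now put the labels on that second ring. Where does the substituent bond lie? C4 is the ring carbon bonded to the benzene ring, so the propanoyl group stands ortho to C4. N5 carries the methyl group. N1, N2 and N6 carry no substituent, and each has only its two ring neighbours. Going round, you pass from C4 to N2, from N2 to N1, from N1 to N5, from N5 to N6, and from N6 back to C4.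

And on the right? You have two molecules. `[N:2]#[N:1]` is dinitrogen, made of N1 and N2. `CCC(=O)c1ccccc1[C:4]#[N+:6][N-:5]C` is the nitrile imine, an open chain of C4, N6 and N5, with a formal positive charge on N6 and a formal negative charge on N5, which bears the methyl group.

Which bonds are gone? Two bonds break: C4-N2 and N5-N1. Which are new? Between atoms that stood apart on the left, none. On the right, C4-N6 and N1-N2 are each drawn as triple bonds.

The comparison is of electronic energies in the gas phase; a reaction energy is the difference between the separate, relaxed molecules of the two sides; both levels are run on one set of geometries, from B3LYP-D3(BJ)/def2-SVP. This step's reaction energy is 22.8 kcal/mol at B3LYP-D3(BJ)/def2-SVP and 15.9 kcal/mol at B3LYP-D3(BJ)/def2-TZVP; the shift is -6.9 kcal/mol. Among the 274 steps counted for this class, shifts run from -7.6 kcal/mol to -6.4 kcal/mol in eight cases of ten, with a median of -7.1 kcal/mol; this step, one of those counted, lies inside that span. As to a further step of the class, the reaction energy at B3LYP-D3(BJ)/def2-TZVP is estimated as the one at B3LYP-D3(BJ)/def2-SVP less 7.1 kcal/mol, allowing 0.7 kcal/mol, that span's farthest reach from its median; what the margin covers is the shift's spread among the counted steps, not the error of either level. For this step the rule yields 22.8 kcal/mol less 7.1 kcal/mol, that is 15.7 kcal/mol; the calculation at B3LYP-D3(BJ)/def2-TZVP has 15.9 kcal/mol, a gap of 0.2 kcal/mol, inside the margin.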